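`C[C:2]#[N+:9][CH2-:7].CCC(=O)[C:3](C)=[CH2:8]>>CCC(=O)[C@@:3]1(C)[C:2](C)=[N:9][CH2:7][CH2:8]1`

`C[C:2]#[N+:9][CH2-:7].C[C:3](CC#N)=[CH2:8]>>C[C:2]1=[N:9][CH2:7][CH2:8][C@@:3]1(C)CC#N`

One class holds both reactions shown: taken from left to right as drawn, either one is a 1,3-dipolar cycloaddition of a nitrile ylide to an alkene.

One swap separates the two drawings: the group on C3 is propanoyl in the propanoyl member and cyanomethyl in the cyanomethyl member. The left-hand side of each holds two molecules. One is the nitrile ylide, with a methyl group on C2, C2 triple-bonded to N9, and N9 bonded to the methylene end C7; N9 carries the positive formal charge and C7 the negative one. The other is an alkene whose terminal methylene C8 is double-bonded to C3, and C3 also bears a methyl group and the varied group. The right-hand side of each holds one molecule with no formal charges, its five-membered ring running C2, N9, C7, C8, C3. Two bonds form, C2-C3 and C7-C8. C3-C8 drops to a single bond, and the ylide's carbon-nitrogen triple bond is a double bond in the ring. The varied group sits directly on C3, an atom whose bonds change, on both sides: on the alkene carbon at the left, on the ring carbon at the right. Propanoyl attaches through its carbonyl carbon, cyanomethyl through its methylene carbon, which carries the cyano group.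

Either member's reaction energy is a difference between the separate, relaxed molecules of the two sides: right-hand side less left-hand side; neither the level nor the medium changes: each number is a reaction energy at B3LYP-D3(BJ)/def2-SVP in the gas phase; reaction energies are ranked with their signs, the more negative being the lower, and not ranked at 1.0 kcal/mol or less apart; the same structures, optimised at B3LYP-D3(BJ)/def2-SVP, are used for both kinds of energy, and the harmonic frequencies come from that level; in the free energies the temperature is 298.15 K and each molecule is an ideal gas at 1 atm; two molecules end as one in both reactions: translation and rotation are given up for vibration, a loss of entropy that the free energy counts and the electronic energy does not.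

The reaction energies in electronic energy are -68.7 kcal/mol (the propanoyl member) and -70.4 kcal/mol (the cyanomethyl member): the cyanomethyl member is lower in reaction energy by 1.7 kcal/mol.

For the reaction energy in free energy the calculation returns -49.2 kcal/mol for the propanoyl member and -50.5 kcal/mol for the cyanomethyl member; the difference comes to 1.3 kcal/mol, and the lower value belongs to the cyanomethyl member.

The difference, the cyanomethyl member's reaction energy less the propanoyl member's, is itself a reaction energy: that of a formal exchange, the cyanomethyl member's reaction run forwards and the propanoyl member's run backwards.

The shifts from electronic energy to free energy are +19.5 kcal/mol (the propanoyl member) and +19.9 kcal/mol (the cyanomethyl member); the difference was -1.7 kcal/mol and becomes -1.3 kcal/mol: a change of 0.4 kcal/mol.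

From 315 reactions of this class 328 pairs were formed and counted: a pair's difference changes by a median of 0.5 kcal/mol, against 19.5 kcal/mol for a reaction energy alone, both as sizes; in eight pairs out of ten the change is 0.9 kcal/mol or less; ranking is possible in electronic energy for 225 pairs: in free energy the ranking comes out the same in 198, opposite in none, too close to call in 27; this pair is one of the pairs counted for the class.

On a further pair from this class, carry the difference in electronic energy over unchanged; eight times out of ten the difference in free energy lies within 0.9 kcal/mol of that; in 198 of the 225 ranked pairs the lower member stays the same; for a single reaction energy the median shift is 19.5 kcal/mol: at least twice a difference's 0.5 kcal/mol; what is measured is the change of the kind of energy, not the error of the harmonic treatment.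

This pair: a change of 0.4 kcal/mol in the difference, within the 0.9 kcal/mol that covers eight pairs in ten; in electronic energy as in free energy, the lower reaction energy belongs to the cyanomethyl member.

How often such an estimate holds was counted on some computed cases of the class; for further cases it may hold less often.

On the same geometries the more reliable ωB97M-V/def2-TZVP gives electronic reaction energies of -75.8 kcal/mol for the propanoyl member and -77.3 kcal/mol for the cyanomethyl member.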